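Exam question: for `C[C:6]1=[C:1](c2ccncc2)[C:9](=[O:8])[C:4](=[O:7])[O:5]1>>C[C:6]([C:1](c1ccncc1)=[C:9]=[O:8])=[O:5].[C-:4]#[O+:7]`, where does the transition state lie, and how high is the barrier?

The reactant `C[C:6]1=[C:1](c2ccncc2)[C:9](=[O:8])[C:4](=[O:7])[O:5]1` is a five-membered ring with one ring oxygen. C6 carries a methyl group, C1 carries a pyridyl group, and a double bond joins C6 to C1. C9 and C4 are adjacent carbonyl carbons, with O8 on C9 and O7 on C4. C4 is also bonded to the ring oxygen O5, and O5 is bonded to C6.

As drawn, from left to right, this step is a loss of carbon monoxide from a furan-2,3-dione to an alpha-oxoketene.

As drawn, O5-C4 and C4-C9 break. C4 leaves with O7 as carbon monoxide, `[C-]#[O+]`. O5-C6 rises to a double bond, C9-C1 rises to a double bond, C4-O7 rises to a triple bond and C1-C6 drops to a single bond. The other fragment is `CC(=O)C(=C=O)c1ccncc1`.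

The forecaster judged the bond between two carbonyl carbons to be weak. The forecaster argued that lone-pair donation from O5 gave O5-C4 partial double-bond character. One would therefore expect C4-C9 to stretch first and O5-C4 to lag. The forecaster reasoned that the cost of breaking two sigma bonds in a cyclic ester framework would fix the barrier, and it guessed a value from that. The forecaster expected one transition state near the midpoint of the path, with C4-C9 largely gone and O5-C4 only partly stretched. The forecaster reasoned that the difference in timing would give a path in two stages, and it expected O5-C4 to finish breaking in a second phase behind the saddle.

Now to the calculation. What follows is electronic energy at B3LYP-D3(BJ)/def2-SVP in the gas phase wherever nothing else is named, with each barrier counted from the minimum at the reactant end of the path. The bond orders are of Wiberg's kind, in the IAO basis and the charges are IAO charges.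

The atom to watch is C4, held by O5-C4 and C4-C9: at 51% of the stretch of the path in which the bonds change the electronic energy at B3LYP-D3(BJ)/def2-SVP in the gas phase is 32.5 kcal/mol above the minimum at the reactant end of the path, with O5-C4 at 2.11 Å (bond order 0.22), C4-C9 at 2.13 Å (0.32). Here, just short of the transition state, O5-C4 has the lower bond order, against the guess that it would be only partly stretched while C4-C9 was largely gone.

Where does the transition state lie? The transition state lies at 52% of the stretch of the path in which the bonds change. The blind forecast that the transition state would be central does not hold: the two breaking bonds have made 72% of their change in bond order at the transition state, on average: by that measure (under 40% early, over 60% late) it is late; where it lies on the way, in per cent of the stretch, is another measure.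

How high is the barrier? The climb comes out as a barrier of 31.1 kcal/mol in electronic energy above the minimum at the reactant end of the path at ωB97M-V/def2-TZVP//B3LYP-D3(BJ)/def2-SVP in the gas phase. Alongside it stands a barrier of 32.5 kcal/mol in electronic energy above the minimum at the reactant end of the path at B3LYP-D3(BJ)/def2-SVP in the gas phase. The blind forecast of 33.0 kcal/mol for the barrier in electronic energy above the minimum at the reactant end of the path at B3LYP-D3(BJ)/def2-SVP in the gas phase was 0.5 kcal/mol too high, which counts as a hit.

Do the two bonds at C4 change one after the other? The blind forecast that C4-C9 would change before O5-C4 along the path has the numbers leaning against it: the bond orders near the transition state put O5-C4 ahead, though not by enough on every measure for a firm call.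

And how many stages does the path run in? The forecast that the path would run in two stages does not hold: along the path the bonds change in one stage.

For O5-C4 and C4-C9 once more, at 100% of the stretch of the path in which the bonds change the electronic energy at B3LYP-D3(BJ)/def2-SVP in the gas phase is 28.5 kcal/mol above the minimum at the reactant end of the path, with O5-C4 at 2.51 Å (bond order 0.07), C4-C9 at 2.72 Å (0.04). At 100% of that stretch the path is not yet at its end: the energy there lies 5.8 kcal/mol above the minimum at the product end of the path. The calculation gives a 22.7 kcal/mol reaction energy in electronic energy between the minima at the two ends of the path at B3LYP-D3(BJ)/def2-SVP in the gas phase. This step's reaction energy is better taken from ωB97M-V/def2-TZVP, which on the same geometries gives +15.5 kcal/mol.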